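`C[Si](C)(C)C[N:1]1[CH2:7][CH2:6][C:9]1=O`

On N1 sits a trimethylsilylmethyl group, and C9 bears the carbonyl oxygen. C6 and C7 are plain methylene groups, and C7 links C6 to N1. The ring of the reactant has four members. The step is drawn as `C[Si](C)(C)C[N:1]1[CH2:7][CH2:6][C:9]1=O>>C[Si](C)(C)C[N:1]=[C:9]=O.[CH2:7]=[CH2:6]`. As drawn, from left to right, this step is a [2+2] cycloreversion of a beta-lactam to an alkene and an isocyanate.

What has to change? C6-C9 breaks and C7-N1 breaks. C6-C7 rises to a double bond, and N1-C9 rises to a double bond.

How hard should this be? The forecaster reasoned that two strong sigma bonds must break before the new pi bonds are complete. It reasoned that opening the ring would repay less than the amide bond costs to break, a mistaken premise, since the C-N bond that breaks is C7-N1 and not the amide bond, N1-C9.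

And where should the products lie? The forecaster judged that the opened ring and the two new pi systems would be set against the loss of two sigma bonds and of the amide's stabilisation. It concluded that the products should lie above the reactant.

How high is the barrier, then? Barriers are counted from the reactant at its lowest located minimum; unless something else is named they are given in electronic energy, in the gas phase, at ωB97M-V/def2-TZVP//B3LYP-D3(BJ)/def2-SVP. On that count the calculation finds a 62.5 kcal/mol barrier in electronic energy above the reactant at its lowest located minimum at ωB97M-V/def2-TZVP//B3LYP-D3(BJ)/def2-SVP in the gas phase. The blind forecast of 58.0 kcal/mol for the barrier in electronic energy above the reactant at its lowest located minimum at ωB97M-V/def2-TZVP//B3LYP-D3(BJ)/def2-SVP in the gas phase lies 4.5 kcal/mol under the calculated value.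

What separates the two sides of the equation? Here the computed answer is a 20.2 kcal/mol reaction energy in electronic energy between the separate, relaxed molecules of the two sides at ωB97M-V/def2-TZVP//B3LYP-D3(BJ)/def2-SVP in the gas phase. Concerning that balance, the blind forecast of 10.0 kcal/mol for the reaction energy in electronic energy between the separate, relaxed molecules of the two sides at ωB97M-V/def2-TZVP//B3LYP-D3(BJ)/def2-SVP in the gas phase lies 10.2 kcal/mol under the calculated value.

From where else can the climb be counted? The path has a minimum of its own at its reactant end. Taken from that point, the saddle point stands at a 62.5 kcal/mol barrier in electronic energy above the minimum at the reactant end of the path at ωB97M-V/def2-TZVP//B3LYP-D3(BJ)/def2-SVP in the gas phase.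

How far does the number move when only the level changes? Keeping the structures of the saddle point and of the minima on both sides as B3LYP-D3(BJ)/def2-SVP gave them, the barrier in electronic energy above the reactant at its lowest located minimum in the gas phase is 60.9 kcal/mol at B3LYP-D3(BJ)/def2-SVP, 55.1 kcal/mol at B3LYP-D3(BJ)/def2-TZVP, 65.5 kcal/mol at M06-2X/6-31G(d), 64.5 kcal/mol at ωB97X-D/6-311+G(d,p) and 62.5 kcal/mol at ωB97M-V/def2-TZVP. The level of the geometry itself now serves as the reference. For the first comparison, set against B3LYP-D3(BJ)/def2-SVP, B3LYP-D3(BJ)/def2-TZVP//B3LYP-D3(BJ)/def2-SVP lowers the barrier, counted from the reactant at its lowest located minimum, by 5.8 kcal/mol, both in electronic energy in the gas phase. Next, set against B3LYP-D3(BJ)/def2-SVP, M06-2X/6-31G(d)//B3LYP-D3(BJ)/def2-SVP raises the barrier, counted from the reactant at its lowest located minimum, by 4.6 kcal/mol, both in electronic energy in the gas phase. The third comparison runs the same way round: set against B3LYP-D3(BJ)/def2-SVP, ωB97X-D/6-311+G(d,p)//B3LYP-D3(BJ)/def2-SVP raises the barrier, counted from the reactant at its lowest located minimum, by 3.6 kcal/mol, both in electronic energy in the gas phase.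

What remains is the surrounding medium. Going from the gas phase to a conductor-like polarizable continuum model of acetonitrile at B3LYP-D3(BJ)/def2-SVP, in electronic energy, moves the barrier, counted from the reactant at its lowest located minimum, by 0.5 kcal/mol, which counts as about the same. Then, going from the gas phase to the SMD (solvation model based on density) continuum model of acetonitrile at B3LYP-D3(BJ)/def2-SVP, in electronic energy, moves the barrier, counted from the reactant at its lowest located minimum, by 0.8 kcal/mol, which counts as about the same. Turning to the other solvent, going from the gas phase to a conductor-like polarizable continuum model of toluene at B3LYP-D3(BJ)/def2-SVP, in electronic energy, moves the barrier, counted from the reactant at its lowest located minimum, by 0.2 kcal/mol, which counts as about the same. And finally, going from the gas phase to the SMD (solvation model based on density) continuum model of toluene at B3LYP-D3(BJ)/def2-SVP, in electronic energy, moves the barrier, counted from the reactant at its lowest located minimum, by 0.9 kcal/mol, which counts as about the same.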